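Which groups sit on or next to the reacting atoms can be read from the step as drawn: `CC(C)C/[C:3]([CH:9]=[CH2:1])=[CH:5]/[C:6](C)=[C:2]=O>>CC(C)C[C:3]1=[CH:9][CH2:1][C:2](=O)[C:6](C)=[CH:5]1`.

The step drawn here, read from left to right, is a six-electron ring closure of a dienylketene to a cyclohexa-2,4-dienone.

What does each end of the reactant carry? At one end stands the ketene: C2 is its central carbon, doubly bonded to oxygen and to C6. At the other end stands a vinyl group, in which C1 is the terminal methylene carbon with two hydrogens and C9 bears one hydrogen.

What lies between these two ends? C6 bears a methyl group and is singly bonded to C5. C5 bears one hydrogen and is doubly bonded to C3. C3 bears an isobutyl group, attached through its methylene carbon, and is singly bonded to C9. The six atoms C2, C6, C5, C3, C9 and C1 thus form one open chain. The double bond between C3 and C5 is drawn with C9 and C6 on the same side.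

Which atoms become newly bonded? The two ends of that chain do: C2-C1 forms. This is the one new bond of the step, and no bond breaks. No hydrogen changes its carbon.

What becomes of the bonds along the chain? At the vinyl end, C9-C1 drops to a single bond and C3-C9 rises to a double bond. In the middle, C5-C3 drops to a single bond and C6-C5 rises to a double bond. At the ketene end, C2-C6 drops to a single bond.

What is new in the product? C2-C1 closes a six-membered carbon ring. C2 is now a ketone carbon in that ring, and C1 is a ring methylene between C2 and C9.

B3LYP-D3(BJ)/def2-SVP for energies, geometries and harmonic frequencies alike, an ideal gas at 298.15 K and 1 atm; in this class one molecule passes through the saddle point, and barriers count from the reactant at its lowest located minimum.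

A Gibbs free energy of activation adds to the electronic barrier the changes in zero-point energy, thermal enthalpy and, times minus the temperature, entropy.

10.3 kcal/mol in electronic energy, 11.0 kcal/mol in free energy: a correction of +0.7 kcal/mol.

One molecule keeps its translation and nearly all its rotation: the entropy term alone comes to +1.8 kcal/mol.

Four in five of 66 counted reactions of the class show a correction from +0.7 kcal/mol to +2.1 kcal/mol, median +1.3 kcal/mol; here it lies at the lower end of that range.

Adding 1.3 kcal/mol to the electronic barrier of each of these reactions gave the one in free energy to within 0.8 kcal/mol in at least four cases in five: the margin to keep.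

This reaction's own sum, 11.6 kcal/mol, misses the computed 11.0 kcal/mol by 0.6 kcal/mol: inside the margin.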